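Which bonds have to be made and broken in `[CH3:6][OH:7].COC(=O)c1ccc(/[CH:2]=[N:4]/C)cc1>>[CH2:6]=[O:7].COC(=O)c1ccc([CH2:2][NH:4]C)cc1`, and how high is the barrier of this step? The step drawn here, read from left to right, is an uncatalysed transfer of two hydrogens from an alcohol to an imine. H6-C2 and H7-N4 have to be made, and H6-C6 and O7-H7 have to be broken. The alcohol is methanol, `[CH3:6][OH:7]`: C6 bears three hydrogens, H6 among them, and O7, joined to C6, bears H7. The imine is `C/[N:4]=[CH:2]/c1ccc(C(=O)OC)cc1`. Its C2 is double-bonded to N4 and bears one hydrogen and a benzene ring, while N4 bears a methyl group. That six-membered ring of carbons has two substituents on opposite positions: C2 stands on one, and a methyl ester group on the other. C2 itself lies outside the ring. The ring, the ester group and the methyl group on N4 carry no bond that changes, and neither do the two unnamed hydrogens on C6 or the hydrogen already on C2. H6 passes from carbon to carbon: H6-C6 breaks and H6-C2 forms. H7 passes from oxygen to nitrogen: O7-H7 breaks and H7-N4 forms. C6-O7 rises to a double bond, and C2-N4 drops to a single bond. No molecule on either side carries a formal charge. The new molecules are formaldehyde, `[CH2:6]=[O:7]`, with two hydrogens on C6 and none on O7, and the amine `C[NH:4][CH2:2]c1ccc(C(=O)OC)cc1`, whose C2 now bears two hydrogens and whose N4 bears the former H7 beside its methyl group. Counted from the separated molecules: electronic energies, gas phase, geometries from B3LYP-D3(BJ)/def2-SVP throughout. At B3LYP/def2-SVP this step's barrier is 27.4 kcal/mol, at B3LYP-D3(BJ)/def2-SVP 21.1 kcal/mol: a move by -6.3 kcal/mol. Over 31 steps of the class, computed alike, that change has a median of -6.7 kcal/mol; its middle eight tenths run from -9.0 kcal/mol to -5.8 kcal/mol: this step lies inside that span. The barrier at B3LYP/def2-SVP with the class's median added came within 2.3 kcal/mol of the barrier at B3LYP-D3(BJ)/def2-SVP in eight of ten or more of these steps: allow for as much on a next step of the class. Tried on this step: 20.7 kcal/mol expected, 21.1 kcal/mol found at B3LYP-D3(BJ)/def2-SVP: off by 0.4 kcal/mol, inside the allowance. With the geometries unchanged, a better level, ωB97M-V/def2-TZVP, gives this step a barrier of 31.3 kcal/mol.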